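In `c1ccc(/[CH:3]=[CH:1]\[CH2:4][O:9][C:5]#[N:7])cc1>>c1ccc([C@H:3]([N:7]=[C:5]=[O:9])[CH:1]=[CH2:4])cc1`, with N7-C3 to make and O9-C4 to break, what happens to the other bonds of the step, and how far does its barrier depend on the kind of calculation?

The step drawn here, read from left to right, is a [3,3]-sigmatropic rearrangement of an allylic cyanate or thiocyanate to an isocyanate or isothiocyanate.

Let us walk along the reactant. It is an open chain with a phenyl ring at one end and a cyanate group at the other. The phenyl ring stands on C3, which carries one hydrogen and is joined by a double bond to C1. C1 also carries one hydrogen and the methylene carbon C4, and the phenyl ring and C4 are drawn cis across that double bond. C4 bears the oxygen O9, O9 is bonded to C5, and C5 is tied to the terminal nitrogen N7 by a triple bond.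

Now the changes. C3 is the alkene carbon that is not bonded to C4, and N7 is the terminal atom of the cyanate group. N7-C3 forms between these two atoms, and O9-C4 breaks. Four further bonds change their order in the same step. C4-C1 rises to a double bond, C1-C3 drops to a single bond, and C5-O9 rises to a double bond. N7-C5 is a triple bond in the reactant and a double bond in the product. At the saddle point the reacting atoms N7, C5, O9, C4, C1 and C3 form a ring of six atoms.

In the product, C3 is a stereocentre, drawn as one configuration, and bears a hydrogen, the phenyl ring, the new vinyl group and the nitrogen of the isocyanate. O9 is now a terminal oxygen on C5.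

Barriers from the reactant at its lowest located minimum, in electronic energy, in the gas phase, on geometries optimised at B3LYP-D3(BJ)/def2-SVP.

21.7 kcal/mol at M06-2X/def2-TZVP, 19.2 kcal/mol at ωB97M-V/def2-TZVP: this step's barrier moves by -2.5 kcal/mol between the two.

The class's own record, 165 steps computed alike: a median move of -2.2 kcal/mol, eight of ten from -2.8 kcal/mol to -1.1 kcal/mol: this step lies inside that span.

Add the class's median to a barrier at M06-2X/def2-TZVP: in eight of ten or more of these steps the sum lay within 1.1 kcal/mol of the barrier at ωB97M-V/def2-TZVP; on a next step of the class allow for as much.

On this step itself 21.7 kcal/mol with the median added gives 19.5 kcal/mol, 0.3 kcal/mol from the 19.2 kcal/mol at ωB97M-V/def2-TZVP: within that allowance.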